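The bonds to be made and broken carry the atom labels of this reaction: `C[CH:7](C)[CH3:6].N/[CH:5]=[CH:4]/N>>C[C:7](C)=[CH2:6].N[CH2:5][CH2:4]N`.

The steps classed with this one are steps that start from two molecules, taken from a public data set and computed anew; they share one pattern of bonds with it: two carbon-hydrogen bonds form, two carbon-hydrogen bonds break, a carbon-carbon single bond becomes a double bond and a carbon-carbon double bond becomes a single bond. For the class it counts which bonds change and which of them share an atom, nothing else in the molecules; no member has more than 10 non-hydrogen atoms.

Which bonds are made and which are broken? H7-C4 and H6-C5 form, and C7-H7 and C6-H6 break. C7-C6 rises to a double bond, and C4-C5 drops to a single bond.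

Where do these atoms sit in the starting molecules? The alkane `C[CH:7](C)[CH3:6]` is isobutane. Its central carbon C7 bears H7, two methyl groups and the third methyl carbon, C6, and H6 is one of the three hydrogens on C6. The alkene `N/[CH:5]=[CH:4]/N` is an ethene with an amino group on each of its two carbons, trans across the double bond. C4 and C5 each bear one amino group and one hydrogen.

How are the reacting atoms joined at the saddle point? C7, C6, H6, C5, C4 and H7 form a ring of six atoms, with H7 between C7 and C4 and H6 between C6 and C5.

What is new in the products? Isobutene, `[CH2:6]=[C:7](C)C`, has its double bond at C7-C6, with two methyl groups on C7 and two hydrogens on C6. The other product, `N[CH2:5][CH2:4]N`, is ethylenediamine: C4 and C5 are joined by a single bond, and each bears an amino group and two hydrogens.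

B3LYP-D3(BJ)/def2-SVP for energies, geometries and harmonic frequencies alike, ideal gases at 298.15 K and 1 atm each; in this class two molecules meet at the saddle point, and barriers count from the separated molecules. The Gibbs free energy of activation is the electronic barrier plus the changes in zero-point energy and thermal enthalpy, plus the entropy term, which is minus the temperature times the change in entropy.

In electronic energy the barrier is 49.2 kcal/mol, in free energy 56.5 kcal/mol: this step's correction comes to +7.3 kcal/mol. +11.3 kcal/mol is the entropy term by itself: where two molecules moved and turned freely, one unit does so at the saddle point, and the rest has become vibration.

74 steps counted for the class: a median correction of +8.1 kcal/mol, four in five between +7.2 kcal/mol and +9.0 kcal/mol; this step's correction lies inside that range. With 8.1 kcal/mol added, the electronic barrier met the barrier in free energy within 0.9 kcal/mol in at least four of five counted steps; the same serves for a further step of the class. On this step the rule predicts 57.3 kcal/mol, the calculation finds 56.5 kcal/mol, 0.8 kcal/mol away, inside the margin.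

How often such an estimate holds was counted on some computed cases of the class; for further cases it may hold less often.

On the same geometries the more reliable ωB97M-V/def2-TZVP gives this step an electronic barrier of 56.6 kcal/mol.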